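Student: What does the radical carbon in this molecule do to the allyl group beside it?

Tutor: How close does that carbon stand to the allyl group at the transition state, and what does reaching that point cost? Here is the step as drawn: `c1(/N=C2\C=C(O)C(=O)c3c2cccc3)c([c:2]ccc1)OC[CH:9]=[CH2:8]>>c1c2c(ccc1)C(C(O)=C/C2=N\c1ccc[c:2]2c1OC[C@H:9]2[CH2:8])=O`

Read the reactant atom by atom. C2 is a carbon of the benzene ring, and it carries the unpaired electron. Its ring neighbour bears an oxygen, and that oxygen bears a methylene group joined to C9. C9 is double-bonded to C8, the terminal carbon of the allyl group. The other neighbour of the oxygen-bearing ring carbon holds the imine nitrogen, which links to the second ring system. In the product, C2 and C9 are bonded, so a new ring closes through the oxygen.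

Read left to right, the step is a five-membered ring closure by an aryl radical onto an allyl group.

One bond forms, C9-C2, and no bond breaks. C8-C9 falls to a single bond, and the unpaired electron sits on C8 in the product.

Now two questions about the saddle point. How far apart are the two carbons of the new bond there? The transition state has C9-C2 measuring 2.31 Å at the transition state, and the product has a C9-C2 length of 1.52 Å at the path's end. And the allyl double bond? Set side by side, the calculation finds a C8-C9 separation of 1.32 Å at the path's reactant end, a C8-C9 distance of 1.34 Å in the transition structure and a C8-C9 distance of 1.49 Å at the path's product end.

Now for the cost: the measure is gas-phase electronic energy, from the minimum on the reactant side. Both geometries and energies were taken from OrbMol v2, a neural network potential. How high is the climb? This step has a barrier that comes to 4.7 kcal/mol. And where does the step finish? The computed balance is a reaction energy that comes to -32.8 kcal/mol from one end of the path to the other. The barrier belongs to one initial conformer. The potential aims to copy ωB97M-V/def2-TZVPD.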